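The step as drawn is `CO[C@@H]1[C@@H](C)[C@H:9]2[C:6](=O)[O:7][C@@H:5]1[CH:8]=[CH:1]2>>O=[C:6]=[O:7].CO[C@@H]1[C@@H](C)[CH:9]=[CH:1][CH:8]=[CH:5]1`. The step drawn here, read from left to right, is a retro-Diels-Alder loss of carbon dioxide from the bicyclic adduct of a 2-pyrone and an alkene. The reactant is a bicycle with three bridges between the bridgehead carbons C9 and C5, each of which carries one hydrogen. One bridge is the carbon-carbon double bond between C1 and C8, with one hydrogen on each of these atoms. The second bridge is the lactone unit, with the carbonyl carbon C6 bonded to C9 and the ring oxygen O7 bonded to C5. The third bridge consists of two saturated ring carbons: the one bonded to C9 bears a methyl group, and the one bonded to C5 bears a methoxy group. Any two bridges close a six-membered ring. In the step, C9-C6 breaks and C5-O7 breaks. C6 and O7 depart with the carbonyl oxygen as carbon dioxide, in which O7-C6 rises to a double bond. In the carbocycle, C9-C1 rises to a double bond, C8-C5 rises to a double bond, and C1-C8 drops to a single bond. The second product is a cyclohexadiene, with C9, C1, C8 and C5 as its conjugated diene unit. A barrier is counted from the reactant at its lowest located minimum; every barrier here is an electronic energy at B3LYP-D3(BJ)/def2-SVP; no structure was relaxed in a solvent model: each such model acts on the gas-phase geometries as they are. In the gas phase this step's barrier is 31.9 kcal/mol; in a conductor-like polarizable continuum model of acetonitrile it is 30.0 kcal/mol; that makes a shift of -1.9 kcal/mol. With 400 steps of this class counted, the median shift of the barrier is -1.8 kcal/mol; eight of ten lie between -2.4 kcal/mol and -0.8 kcal/mol; this step, itself counted, lies within that span. For a further step that belongs to this class, the barrier in the gas phase less 1.8 kcal/mol serves as the estimate of the one in the conductor-like model of acetonitrile, in most cases within 1.0 kcal/mol, the farthest that the span runs from its median; the margin tells how well the one medium's barrier can stand in for the other's, nothing on the continuum model's accuracy; at 1.0 kcal/mol the margin is over half of the median's 1.8 kcal/mol: the rule says which way the barrier shifts rather than how far. On the present step 31.9 kcal/mol less 1.8 kcal/mol comes out at 30.1 kcal/mol; the barrier computed in the conductor-like model of acetonitrile is 30.0 kcal/mol; the two lie 0.1 kcal/mol apart, inside the margin; without the 1.8 kcal/mol of the rule the gap is 1.9 kcal/mol.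

How often such an estimate holds was counted on some computed cases of the class; for further cases it may hold less often.

This step's gas-phase barrier is better taken from ωB97M-V/def2-TZVP, which on the same geometries gives 38.9 kcal/mol.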